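We begin at the board with the ring of five reacting atoms, drawn here with the two molecules that supply them: `C[N:9]=[N+:7]=[N-:3].CN(Cc1ccccc1)[C:2]#[N:4]>>CN(Cc1ccccc1)[c:2]1[n:9](C)[n:7][n:3][n:4]1`. As drawn, from left to right, this step is a 1,3-dipolar cycloaddition of an organic azide to a cyano group. Three atoms of the ring, N9, N7 and N3, come from the azide. N9 carries the methyl group, N7 the formal positive charge and N3 the formal negative one. The other two, C2 and N4, make up the cyano group, and C2 is bonded to a nitrogen bearing a methyl group and a benzyl group. Two bonds form, N9-C2 and N3-N4, and these close the ring. On the right we read four nitrogens and one carbon in that ring, with the methyl group still on N9 and the nitrogen substituent still on C2. The formal charges of the azide are gone from the drawing.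

So how high is the saddle point between these two ends? And which number do we write down, when one saddle point can be quoted in several ways? First we fix our terms: the setting, unless another is named: electronic energy, ωB97M-V/def2-TZVP//B3LYP-D3(BJ)/def2-SVP, the gas phase, with a barrier measured from the separated molecules. The calculation finds a barrier that comes to 26.2 kcal/mol above the separated molecules, in electronic energy at ωB97M-V/def2-TZVP//B3LYP-D3(BJ)/def2-SVP in the gas phase.

What becomes of that number when we change the method for the energy? Level after level on the same structures (the saddle point and the minima on both sides, from B3LYP-D3(BJ)/def2-SVP), the barrier in electronic energy above the separated molecules in the gas phase reads 20.9 kcal/mol at B3LYP-D3(BJ)/def2-SVP, 19.9 kcal/mol at B3LYP-D3(BJ)/6-31G(d), 24.2 kcal/mol at ωB97X-D/def2-SVP and 26.2 kcal/mol at ωB97M-V/def2-TZVP. Let us now take the shifts one method at a time. With B3LYP-D3(BJ)/def2-SVP as the reference, B3LYP-D3(BJ)/6-31G(d)//B3LYP-D3(BJ)/def2-SVP moves the barrier, counted from the separated molecules, by no more than 1.0 kcal/mol, in electronic energy in the gas phase: the two values count as about the same. The next line on the board keeps the basis set and changes the functional. With B3LYP-D3(BJ)/def2-SVP as the reference, ωB97X-D/def2-SVP//B3LYP-D3(BJ)/def2-SVP gives a barrier, counted from the separated molecules, that is 3.3 kcal/mol higher, in electronic energy in the gas phase.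

What does a surrounding continuum do to the climb? We start with one solvent and two continuum models. Going from the gas phase to a conductor-like polarizable continuum model of acetonitrile at B3LYP-D3(BJ)/def2-SVP, in electronic energy, raises the barrier, counted from the separated molecules, by 2.4 kcal/mol. The second model gets its own line. Going from the gas phase to the SMD (solvation model based on density) continuum model of acetonitrile at B3LYP-D3(BJ)/def2-SVP, in electronic energy, raises the barrier, counted from the separated molecules, by 2.1 kcal/mol. Now we write up a second solvent, with the same pair of models. Going from the gas phase to a conductor-like polarizable continuum model of toluene at B3LYP-D3(BJ)/def2-SVP, in electronic energy, raises the barrier, counted from the separated molecules, by 1.5 kcal/mol. Its second model goes right beneath. Going from the gas phase to the SMD (solvation model based on density) continuum model of toluene at B3LYP-D3(BJ)/def2-SVP, in electronic energy, raises the barrier, counted from the separated molecules, by 1.5 kcal/mol.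

Where does the step lead, once the ring is closed? The step has a -27.8 kcal/mol reaction energy between the minima at the two ends of the path, in electronic energy at B3LYP-D3(BJ)/def2-SVP in the gas phase. The path shows a -30.5 kcal/mol reaction energy between the minima at the two ends of the path, in electronic energy at ωB97M-V/def2-TZVP//B3LYP-D3(BJ)/def2-SVP in the gas phase.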